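How high is the barrier when a benzene ring swings past the five-membered ring it hangs on, and does that barrier differ between our two drawings? We turn to the drawings and start with molecule A: `[cH:3]1[c:8](-[n:12]2[c:5](-[c:10]3c(ccc[cH:4]3)O)[n:9]c(-c3ccc(cc3O)C(F)(F)F)[n:1]2)[c:2]([C:6]([F:11])(F)F)ccc1`. Beside it we put molecule B: `C(c1ccc(Cl)cc1)NC(c1c(C)[c:14](-[n:20]2c(ccc2C)C)[n:18](-[c:15]2[c:19]([F:21])cc(F)c[cH:16]2)[n:13]1)=O`. Each shows a turn around the bond between two aromatic rings, by way of the flat form. In both drawings the moving bond joins a nitrogen of the five-membered ring to a carbon of the benzene ring, and that nitrogen sits between a ring nitrogen and a ring carbon. The source of both geometries and energies is a neural network potential named OrbMol v2. We now read the neighbours of each axis off the page. Of the four atoms beside the axis of molecule A, N1 is bare, C5 bears an aryl ring, C3 bears a hydrogen and C2 bears a trifluoromethyl group. Around N18-C15 of molecule B, C19 bears a fluorine, C16 bears a hydrogen, C14 bears an aryl ring and N13 is bare. The bare nitrogen, the aryl-bearing carbon and the hydrogen-bearing carbon recur in both drawings, and the remaining neighbour sets them apart. The five-membered rings at the axis part ways too: molecule A carries three ring nitrogens and molecule B carries two.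

We take molecule A up the path first, and we watch which neighbours pass which. In the flat form of molecule A C5 lines up with C3, and N1 with C2. In the form it leaves the angle between the two ring planes of molecule A is about 55°, at the transition state 4°, in the form it reaches about 65°. The dihedral angle C5-N12-C8-C2 of molecule A is 175° at the transition state. Now we look at the pairs on either side of the axis. Where C5 of molecule A passes C3, C10···H3 closes to 2.24 Å at the saddle point. At the transition state, where N1 of molecule A meets C2, N1···F11 is down to 2.64 Å. We check the frame around the moving bond as well. N12-C8 of molecule A goes from 1.42 Å in the form it leaves to 1.43 Å at the saddle point and to 1.42 Å in the form it reaches. In the form it leaves the angle C5-N12-C8 of molecule A is 129°, at the saddle point 132°, in the form it reaches 128°. Other bonds join in. C5-C10 of molecule A turns as well on the way. A turn about C2-C6 of molecule A comes with the motion. Counting starts at the starting minimum, in gas-phase electronic energy. We find a saddle point 10.0 kcal/mol above the start for molecule A. One starting conformer of each molecule was followed. The end minus the start of molecule A is 0.9 kcal/mol, too little to call one the lower. The potential stands in for ωB97M-V with def2-TZVPD.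

We now repeat the walk, pair by pair, on the second drawing. At the saddle point C14 of molecule B faces C16 and N13 faces C19. In the form it leaves the twist about N18-C15 of molecule B is about 55°, at the saddle point 0°, in the form it reaches about 55°. At the saddle point the torsion angle C14-N18-C15-C19 of molecule B comes to 180°. Where C14 of molecule B passes C16, the nearest approach is N20···H16 at 2.19 Å. Where N13 of molecule B passes C19, N13···F21 closes to 2.57 Å at the saddle point. N18-C15 of molecule B reads 1.43 Å in the transition structure, against 1.42 Å in the form it leaves and 1.42 Å in the form it reaches. At the saddle point the angle C14-N18-C15 of molecule B comes to 130°; it is 127° in the form it leaves and 127° in the form it reaches. The same energy scale carries us to the top of this walk, and it crests at a saddle point 4.5 kcal/mol above the start for molecule B. Each molecule has a single located transition state here, and others may exist. The end of molecule B lies at 0.0 kcal/mol against the start, which counts as level. Molecule B passes over a barrier 5.5 kcal/mol lower than that of molecule A. We read that gap against each whole drawing. The molecules differ in more than the groups next to the axis.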